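How far can the median of a class stand in for one of its members? Notes to self, worked through on a single case.

The case is `N[N:5](O)[CH2:6][CH:4](N)[OH:9]>>N[N:5](O)[CH:4](N)[CH2:6][OH:9]`. Reading the drawings: in `N[CH:4]([OH:9])[CH2:6][N:5](N)O` the nitrogen N5, which carries an amino group and a hydroxyl group of its own, sits on the methylene carbon C6, and C6 is joined to C4, the carbon that holds an amino group and the hydroxyl oxygen O9. In `N[CH:4]([CH2:6][OH:9])[N:5](N)O` the two substituents have swapped carbons. C4-N5 forms and C6-O9 forms; C4-O9 breaks and C6-N5 breaks. The carbon-carbon link between C4 and C6 is there on both sides. The reacting atoms C4, N5, C6 and O9 form a ring of four atoms at the transition state. So two groups cross over one carbon-carbon bond in the same step.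

How high is the climb for such a swap? For the conventions, the level is ωB97M-V/def2-TZVP//B3LYP-D3(BJ)/def2-SVP in the gas phase and the energies are given in electronic energy, unless something else is named; a barrier is counted from the minimum at the reactant end of the path. For this reaction the calculation finds an 89.5 kcal/mol barrier in electronic energy above the minimum at the reactant end of the path at ωB97M-V/def2-TZVP//B3LYP-D3(BJ)/def2-SVP in the gas phase. The two ends of the path are separated by a reaction energy of -1.2 kcal/mol in electronic energy between the minima at the two ends of the path at ωB97M-V/def2-TZVP//B3LYP-D3(BJ)/def2-SVP in the gas phase.

Now the class, and what a number taken from it can tell about this case.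

What makes these reactions one class: C4-N5 and C6-O9 form, and C4-O9 and C6-N5 break; one reactant molecule; the RGD1 data set, computed anew at B3LYP-D3(BJ)/def2-SVP. Nothing else is shared by rule. The numbers of the class are counted over the 52 reactions of this class from the RGD1 data set that we have computed anew, each with a path of our own that joins its two ends.

Over that set the anchor is a median barrier of the class of 80.5 kcal/mol in electronic energy above the minimum at the reactant end of the path. Toward the bottom of the spread stands a 10th-percentile barrier of the class of 74.3 kcal/mol. A median is a median and is not this reaction's barrier. What does the card say for this reaction when this reaction is kept out of the count? On the barrier, the class card's estimate of 80.3 kcal/mol for the barrier in electronic energy above the minimum at the reactant end of the path at ωB97M-V/def2-TZVP//B3LYP-D3(BJ)/def2-SVP in the gas phase, made without this reaction, came out 9.2 kcal/mol too low. As a yardstick for the card itself there is a mean absolute error of 4.8 kcal/mol for the card's own estimate of the barrier in electronic energy (the median of the other members), each member left out in turn.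

Lengths next. Where do the four bonds stand at the saddle points of the class? The forming nitrogen bond shows a median C4-N5 length of 1.69 Å at the transition states of the class and a 90th-percentile C4-N5 length of 2.26 Å. The breaking nitrogen bond has a median C6-N5 length of 1.68 Å, and the breaking oxygen bond has a 10th-percentile C4-O9 length of 1.88 Å.

And at this reaction's own saddle point? The optimised structure has C4-N5 at 2.56 Å and C6-O9 at 1.78 Å and C4-O9 at 2.06 Å and C6-N5 at 2.12 Å at the transition state. Bond by bond against the card: for the new nitrogen bond, the class card's estimate of 1.69 Å for C4-N5 at the transition state, made without this reaction, came out 0.87 Å too short. For the new oxygen bond, the class card's estimate of 2.27 Å for C6-O9 at the transition state, made without this reaction, came out 0.49 Å too long. For the old oxygen bond, the class card's estimate of 2.32 Å for C4-O9 at the transition state, made without this reaction, came out 0.26 Å too long. For the old nitrogen bond, the class card's estimate of 1.68 Å for C6-N5 at the transition state, made without this reaction, came out 0.44 Å too short. Between the two oxygen contacts, C6-O9 at the transition state, 1.78 Å, is shorter than C4-O9, 2.06 Å.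

One more thing to keep: how far along is the new nitrogen bond relative to the new oxygen bond? For the wording, by bond order is meant the Wiberg bond order in the IAO basis, at B3LYP-D3(BJ)/def2-SVP. On that scale, at the transition state, C4-N5 is less advanced than C6-O9.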